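Student: How high is the barrier of this step, and how much does the number differ from one level of theory to another?

Tutor: Start with the bonds in `CN(C)C(=O)[CH:7]=[N+:9]=[N-:8].CO[C:5]#[CH:4]>>CO[C:5]1=[CH:4][C@@H:7](C(=O)N(C)C)[N:9]=[N:8]1`: C7-C4 and N8-C5 are the two that form. No drawn bond breaks outright. C7-N9 drops to a single bond, and C4-C5 drops from a triple to a double bond. In the product, C5, C4, C7, N9 and N8 are joined in a new ring, with the methoxy group on C5 and the dimethylamide group on C7.

As drawn, from left to right, this step is a 1,3-dipolar cycloaddition of a diazo compound to an alkyne.

Before any energy comes in, let us settle the structures. The saddle point and the minima on both sides were optimised at B3LYP-D3(BJ)/def2-SVP in the gas phase, and every other level you meet here is a single point on those structures. At the saddle point the reacting atoms form a ring of five atoms, and the non-reacting carbonyl group on C7 is s-trans.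

Two questions are now open. How high is the barrier at the level of the optimisation? And how far from that value does each other level land?

What follows is electronic energy at B3LYP-D3(BJ)/def2-SVP in the gas phase, with each barrier counted from the separated molecules, wherever nothing else is named. For this step the calculation gives a 15.9 kcal/mol barrier at B3LYP-D3(BJ)/def2-SVP in the gas phase, in electronic energy, above the separated molecules. The whole step comes out with a reaction energy of -58.9 kcal/mol at B3LYP-D3(BJ)/def2-SVP in the gas phase, in electronic energy, between the separate, relaxed molecules of the two sides.

Now the other levels, beginning with the two that keep the basis set of the optimisation. The first of them yields a 15.5 kcal/mol barrier at PBE0-D3(BJ)/def2-SVP//B3LYP-D3(BJ)/def2-SVP in the gas phase, in electronic energy, above the separated molecules. Beside that barrier stands a reaction energy of -67.4 kcal/mol at PBE0-D3(BJ)/def2-SVP//B3LYP-D3(BJ)/def2-SVP in the gas phase, in electronic energy, between the separate, relaxed molecules of the two sides. Against the starting value, going from B3LYP-D3(BJ)/def2-SVP to PBE0-D3(BJ)/def2-SVP//B3LYP-D3(BJ)/def2-SVP, in electronic energy in the gas phase, moves the barrier, counted from the separated molecules, by 0.4 kcal/mol: the two values count as about the same.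

At the second, the calculation arrives at a 20.0 kcal/mol barrier at ωB97X-D/def2-SVP//B3LYP-D3(BJ)/def2-SVP in the gas phase, in electronic energy, above the separated molecules. For the whole step it has a reaction energy of -64.5 kcal/mol at ωB97X-D/def2-SVP//B3LYP-D3(BJ)/def2-SVP in the gas phase, in electronic energy, between the separate, relaxed molecules of the two sides. Going from B3LYP-D3(BJ)/def2-SVP to ωB97X-D/def2-SVP//B3LYP-D3(BJ)/def2-SVP, in electronic energy in the gas phase, raises the barrier, counted from the separated molecules, by 4.1 kcal/mol.

The last single point has a basis set of its own. It yields an 18.2 kcal/mol barrier at M06-2X/6-31G(d)//B3LYP-D3(BJ)/def2-SVP in the gas phase, in electronic energy, above the separated molecules. The whole step there comes to a reaction energy of -64.1 kcal/mol at M06-2X/6-31G(d)//B3LYP-D3(BJ)/def2-SVP in the gas phase, in electronic energy, between the separate, relaxed molecules of the two sides. Going from B3LYP-D3(BJ)/def2-SVP to M06-2X/6-31G(d)//B3LYP-D3(BJ)/def2-SVP, in electronic energy in the gas phase, raises the barrier, counted from the separated molecules, by 2.3 kcal/mol.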